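Question: the molecules `C/[N+:5]([CH2-:7])=[CH:3]/[C:8](C)=O` and `C1CC1[CH:6]=[CH2:1]` can join along four computed paths; what separates these paths, how far have the new bonds come at each transition state, and how high is each barrier?

All four paths start from the same two structures. The dipole `[CH2-:7]/[N+:5](C)=[CH:3]\[C:8](C)=O` has a formal positive charge on its middle atom N5 and a formal negative charge on the methylene end C7, while its other end, C3, carries the acetyl group through C8. The alkene `[CH2:1]=[CH:6]C1CC1` has the cyclopropyl group on C6 and a plain methylene end at C1. Two bonds form on every path, each joining an end of the dipole to an end of the alkene, and C1-C6 and C3-N5 each drop to a single bond.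

The paths differ in which ends pair up. In one pairing C3-C1 and C7-C6 form, and the substituted carbons C3 and C6 stay apart: `C/[N+:5]([CH2-:7])=[CH:3]/[C:8](C)=O.C1CC1[CH:6]=[CH2:1]>>C[N:5]1[CH2:7][C@@H:6](C2CC2)[CH2:1][C@@H:3]1[C:8](C)=O`. In the other pairing C3-C6 and C7-C1 form, and the substituted carbons end up bonded: `C/[N+:5]([CH2-:7])=[CH:3]/[C:8](C)=O.C1CC1[CH:6]=[CH2:1]>>C[N:5]1[CH2:7][CH2:1][C@@H:6](C2CC2)[C@H:3]1[C:8](C)=O`. A second fork lies inside each pairing, and it goes by name. In the endo shape the cyclopropyl group on the alkene points to the side of the dipole's middle atom; in the exo shape it points away from it. The endo substituted carbons apart path ends in `CC(=O)[C@H]1C[C@H](C2CC2)CN1C`, the exo substituted carbons bonded path in `CC(=O)[C@@H]1[C@H](C2CC2)CCN1C`, the exo substituted carbons apart path in `CC(=O)[C@H]1C[C@@H](C2CC2)CN1C` and the endo substituted carbons bonded path in `CC(=O)[C@H]1[C@H](C2CC2)CCN1C`. Each of these products holds a five-membered ring with one nitrogen.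

Three things are open. How far have the new bonds come at each transition state? What barrier does each path have? And how evenly do the two new bonds form?

In what comes, by bond order is meant the Wiberg bond order in the IAO basis, by charge the IAO charge, at B3LYP-D3(BJ)/def2-SVP. Take C3-C1 and C7-C6 in the endo shape: the two forming bonds have made 31% of their change in bond order on average at the transition state of the endo substituted carbons apart path. Now take C3-C6 and C7-C1 in the exo shape: the two forming bonds have made 30% of their change in bond order on average at the transition state of the exo substituted carbons bonded path. Back to C3-C1 and C7-C6, this time in the exo shape: the two forming bonds have made 32% of their change in bond order on average at the transition state of the exo substituted carbons apart path. Then C3-C6 and C7-C1 in the endo shape: the two forming bonds have made 30% of their change in bond order on average at the transition state of the endo substituted carbons bonded path. Where on the way to the products do these saddle points stand? The transition state is early in all four paths.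

Now the barriers, all counted from the same pair of molecules. For the energies, the setting, unless another is named: electronic energy, ωB97M-V/def2-TZVP//B3LYP-D3(BJ)/def2-SVP, the gas phase, with a barrier measured from the separated molecules. The calculation gives a 7.0 kcal/mol barrier in electronic energy above the separated molecules at ωB97M-V/def2-TZVP//B3LYP-D3(BJ)/def2-SVP in the gas phase on the endo substituted carbons apart path. Next comes a 5.6 kcal/mol barrier in electronic energy above the separated molecules at ωB97M-V/def2-TZVP//B3LYP-D3(BJ)/def2-SVP in the gas phase on the exo substituted carbons bonded path. Then there is a 5.8 kcal/mol barrier in electronic energy above the separated molecules at ωB97M-V/def2-TZVP//B3LYP-D3(BJ)/def2-SVP in the gas phase on the exo substituted carbons apart path. That leaves a 6.0 kcal/mol barrier in electronic energy above the separated molecules at ωB97M-V/def2-TZVP//B3LYP-D3(BJ)/def2-SVP in the gas phase on the endo substituted carbons bonded path.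

How do the two exo paths stand to each other? The barrier in electronic energy above the separated molecules at ωB97M-V/def2-TZVP//B3LYP-D3(BJ)/def2-SVP in the gas phase of the exo substituted carbons bonded path and that of the exo substituted carbons apart path lie 0.2 kcal/mol apart, which counts as about the same, and the exo substituted carbons bonded path and the exo substituted carbons apart path lie too close to name a winner. What of the two bonded paths? The barrier in electronic energy above the separated molecules at ωB97M-V/def2-TZVP//B3LYP-D3(BJ)/def2-SVP in the gas phase on the exo substituted carbons bonded path, 5.6 kcal/mol, and that on the endo substituted carbons bonded path, 6.0 kcal/mol, are about the same. One further pair remains to set side by side: going from the exo substituted carbons bonded path to the endo substituted carbons apart path raises the barrier in electronic energy above the separated molecules at ωB97M-V/def2-TZVP//B3LYP-D3(BJ)/def2-SVP in the gas phase by 1.4 kcal/mol, from 5.6 kcal/mol to 7.0 kcal/mol. Over the four paths there is a range of 1.4 kcal/mol between the lowest and the highest value of the barrier in electronic energy above the separated molecules at ωB97M-V/def2-TZVP//B3LYP-D3(BJ)/def2-SVP in the gas phase in the series.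

What sets the transition states apart? Start with how evenly the two new bonds form: in rising order of the synchronicity at the transition state: the exo substituted carbons bonded path, 0.69, and the endo substituted carbons bonded path, 0.71, about the same; the endo substituted carbons apart path, 0.83, and the exo substituted carbons apart path, 0.83, about the same. On the bonded paths, which new bond has come further? At the transition state of the exo substituted carbons bonded path, C7-C1 is further along than C3-C6, and at the transition state of the endo substituted carbons bonded path, C7-C1 is further along than C3-C6.

What do the alkene carbons C1 and C6 carry in the exo pair? The computed structure has a charge of -0.30 e on C1 at the transition state of the exo substituted carbons apart path beside a charge of -0.15 e on C6. Its partner has a charge of -0.30 e on C1 at the transition state of the exo substituted carbons bonded path beside a charge of -0.13 e on C6.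

The exo pair also has a 2.2 kcal/mol barrier in electronic energy above the separated molecules at B3LYP-D3(BJ)/def2-SVP in the gas phase on the exo substituted carbons apart path. Beside it stands a 0.7 kcal/mol barrier in electronic energy above the separated molecules at B3LYP-D3(BJ)/def2-SVP in the gas phase on the exo substituted carbons bonded path.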